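Look at the five-membered ring of `O=[S:3]1(=O)[CH2:9][C:6](c2ccc(F)cc2)=[C:4](C(F)(F)F)[CH2:2]1` and walk round it with me. S3 carries two oxygens and has a methylene carbon on each side, C2 and C9. The other two ring atoms, C4 and C6, are joined by the ring's double bond. C6 bears a phenyl ring with fluorine at the para position, and C4 bears the trifluoromethyl group. What stands next to each methylene carbon, then? C9 is bonded to C6, the carbon with the fluorophenyl group, and C2 is bonded to C4, the carbon with the trifluoromethyl group. You can see that the two sides of the ring carry different groups. Beyond its ring bonds, each of C2 and C9 bears hydrogen alone.

Now the reaction as drawn: `O=[S:3]1(=O)[CH2:9][C:6](c2ccc(F)cc2)=[C:4](C(F)(F)F)[CH2:2]1>>O=[S:3]=O.Fc1ccc([C:6](=[CH2:9])[C:4](C(F)(F)F)=[CH2:2])cc1`. What has to happen to get you from left to right? Sulfur leaves the ring with both its oxygens and stands alone as `O=[S:3]=O`. Two bonds break, both at S3: C9-S3 and C2-S3. Does a new bond form between atoms that were apart? None does. The carbons C9, C6, C4 and C2 stay linked in the same chain, and what changes among them is where the double bonds lie. C6-C4 drops to a single bond, and C9-C6 and C4-C2 each rise to a double bond. The ring has then opened into the diene `[CH2:9]=[C:6]([C:4](=[CH2:2])C(F)(F)F)c1ccc(F)cc1`, with the fluorophenyl group still on C6 and the trifluoromethyl group still on C4. One ring gives two molecules, and nothing else enters. How high is the barrier on this path?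

Each number in a solvent rests on single points at the gas-phase geometries, in electronic energy at B3LYP-D3(BJ)/def2-SVP, and is set against the gas phase; the barrier is counted from the minimum at the reactant end of the path; up to 0.5 kcal/mol counts as about the same. For the loss of sulfur dioxide from the ring, the calculation gives a barrier of 20.2 kcal/mol in the gas phase. In the conductor-like model acetonitrile raises the barrier by 1.7 kcal/mol and toluene raises it by 1.0 kcal/mol. In SMD acetonitrile raises the barrier by 2.1 kcal/mol and toluene raises it by 1.3 kcal/mol. The conductor-like model and SMD lie within 0.5 kcal/mol of each other in the barrier, for each solvent. Charges are IAO charges. The labelled atoms are the sulfur S3, the methylene carbons C2 and C9, and the ring carbons C4 and C6; at them C9-S3 and C2-S3 break, C9-C6 and C4-C2 each rise to a double bond, and C6-C4 drops to a single bond. The labelled atoms bear 0.66 e less charge, whatever its sign, at the transition state than at the reactant end of the path. Of every 100 steps computed alike whose labelled atoms bear over 0.10 e less charge, signs aside, at the transition state, acetonitrile in the conductor-like model lowers the barrier in 31, leaves it about the same in 35 and raises it in 34: this step is one of the 34 with the higher barrier; in SMD acetonitrile raises this step's barrier. This step's gas-phase barrier is better taken from ωB97M-V/def2-TZVP, which on the same geometries gives 34.5 kcal/mol.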